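A chlorine atom and a substituted benzene ring sit on the two reacting carbons of `O=[N+]([O-])c1cccc([CH2:6][C:1][Cl:9])c1>>O=[N+]([O-])c1cccc(/[CH:6]=[CH:1]\[Cl:9])c1`. As drawn, from left to right, this step is a 1,2-shift of hydrogen in a singlet carbene. C1 is the carbene carbon: as drawn, it carries two single bonds, one to Cl9 and one to C6, and it bears no hydrogen. C6 is a methylene carbon, bonded to C1, to the benzene ring and to two hydrogens, one of which is the named H6. The two carbons thus form a short side chain, with the chlorine at its outer end and the ring at its inner end. The ring has two substituents, this side chain and a nitro group, which stand meta to each other, with one ring carbon between their points of attachment on the shorter way round. The nitro group is drawn with a positively charged nitrogen, one doubly bonded oxygen and one negatively charged oxygen, so the molecule is neutral overall. These formal charges lie in the nitro group alone; neither C1 nor C6 carries one. No atom of the ring or of the nitro group bears a label, and none of their bonds appears among the changes. Three changes can be read from the two drawings. The H6-C1 bond forms. The H6-C6 bond breaks. C6-C1 rises to a double bond. New in the product, `O=[N+]([O-])c1cccc(/[CH:6]=[CH:1]\[Cl:9])c1`, is this carbon-carbon double bond: C1 now bears the former H6 and Cl9, and C6 bears the ring and one hydrogen, with the ring and the chlorine drawn cis across the double bond. B3LYP-D3(BJ)/def2-SVP for energies, geometries and harmonic frequencies alike, an ideal gas at 298.15 K and 1 atm; in this class one molecule passes through the saddle point, and barriers count from the reactant at its lowest located minimum. Added here are the changes in zero-point energy and thermal enthalpy and the entropy term, which is minus the temperature times the change in entropy. In electronic energy 10.7 kcal/mol, in free energy 9.7 kcal/mol: this reaction's correction comes to -1.0 kcal/mol. In the 117 reactions counted for this class the median correction is -1.6 kcal/mol, four in five from -2.6 kcal/mol to -0.8 kcal/mol; here it lies inside that range. A margin of 1.0 kcal/mol around the electronic barrier less 1.6 kcal/mol took in at least four in five of these reactions: keep it for a further reaction. For this reaction the median correction gives 9.1 kcal/mol, the computed barrier 9.7 kcal/mol: a gap of 0.6 kcal/mol, inside the margin.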